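Let us start with the left side of the board, where we see `COC(=O)[CH:2]=[N+:9]=[N-:5]` and `CS[C:4]#[C:8]C`. C2 carries a methyl ester group and one hydrogen. It is bonded to N9, which is bonded in turn to the terminal N5. N9 has the formal positive charge and N5 the formal negative one. In the partner, C4 carries the thiomethyl group through its sulfur, C8 carries a methyl group, and the two carbons are joined by a triple bond. On the right side of the board we write `COC(=O)[C@@H:2]1[N:9]=[N:5][C:8](C)=[C:4]1SC`.

Reading the two sides against each other, C2-C4 forms and N5-C8 forms, so a ring of five atoms closes. In the same step C2-N9 drops to a single bond and C4-C8 drops to a double bond. The ester group and the thiomethyl group now stand on neighbouring ring atoms, C2 and C4. The step drawn here, read from left to right, is a 1,3-dipolar cycloaddition of a diazo compound to an alkyne.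

How hard might this be, judging from the structures alone? The forecaster reasoned that an alkyne with only a methyl group and a thiomethyl group would not be strongly activated. It expected the ester and thiomethyl groups on neighbouring ring atoms to raise the transition state somewhat. The forecaster expected a clearly downhill step since two sigma bonds would replace two pi bonds. It reasoned that the neighbouring ester and thiomethyl groups would trim the energy released.

Time to leave the drawings and turn to energies. For everything that comes next, the level is ωB97M-V/def2-TZVP//B3LYP-D3(BJ)/def2-SVP in the gas phase, the energies are given in electronic energy and a barrier is counted from the separated molecules, unless something else is named. How high is the saddle point? The calculation gives a 20.0 kcal/mol barrier at ωB97M-V/def2-TZVP//B3LYP-D3(BJ)/def2-SVP in the gas phase, in electronic energy, above the separated molecules. On that height, the blind forecast of 21.0 kcal/mol for the barrier in electronic energy above the separated molecules at ωB97M-V/def2-TZVP//B3LYP-D3(BJ)/def2-SVP in the gas phase proved 1.0 kcal/mol too high, which counts as a hit.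

That is one number for one saddle point. We now keep the structures and vary the method alone. With the saddle point and the minima on both sides kept as optimised at B3LYP-D3(BJ)/def2-SVP, the barrier in electronic energy above the separated molecules in the gas phase comes to 15.3 kcal/mol at B3LYP-D3(BJ)/def2-SVP, 14.1 kcal/mol at B3LYP-D3(BJ)/6-31G(d), 19.8 kcal/mol at ωB97X-D/def2-SVP, 23.4 kcal/mol at ωB97X-D/def2-TZVP and 20.0 kcal/mol at ωB97M-V/def2-TZVP. Let us read these against the level that produced the geometries. Taking them in turn, set against B3LYP-D3(BJ)/def2-SVP, B3LYP-D3(BJ)/6-31G(d)//B3LYP-D3(BJ)/def2-SVP lowers the barrier, counted from the separated molecules, by 1.2 kcal/mol; both barriers are in electronic energy in the gas phase. Next, set against B3LYP-D3(BJ)/def2-SVP, ωB97X-D/def2-SVP//B3LYP-D3(BJ)/def2-SVP raises the barrier, counted from the separated molecules, by 4.5 kcal/mol; both barriers are in electronic energy in the gas phase. Then set against B3LYP-D3(BJ)/def2-SVP, ωB97X-D/def2-TZVP//B3LYP-D3(BJ)/def2-SVP raises the barrier, counted from the separated molecules, by 8.1 kcal/mol; both barriers are in electronic energy in the gas phase.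

Last on the board come the continuum media. Going from the gas phase to a conductor-like polarizable continuum model of acetonitrile at B3LYP-D3(BJ)/def2-SVP, in electronic energy, raises the barrier, counted from the separated molecules, by 1.8 kcal/mol. Beside it, going from the gas phase to the SMD (solvation model based on density) continuum model of acetonitrile at B3LYP-D3(BJ)/def2-SVP, in electronic energy, raises the barrier, counted from the separated molecules, by 1.1 kcal/mol. For the other solvent, going from the gas phase to the SMD (solvation model based on density) continuum model of toluene at B3LYP-D3(BJ)/def2-SVP, in electronic energy, moves the barrier, counted from the separated molecules, by 0.6 kcal/mol: the two values count as about the same.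

Where does the step lead? The path closes with a -41.9 kcal/mol reaction energy at ωB97M-V/def2-TZVP//B3LYP-D3(BJ)/def2-SVP in the gas phase, in electronic energy, between the minima at the two ends of the path. The same minima also have a -37.8 kcal/mol reaction energy at B3LYP-D3(BJ)/def2-SVP in the gas phase, in electronic energy, between the minima at the two ends of the path. The separated sides have a -49.2 kcal/mol reaction energy at ωB97M-V/def2-TZVP//B3LYP-D3(BJ)/def2-SVP in the gas phase, in electronic energy, between the separate, relaxed molecules of the two sides. The blind forecast of -36.0 kcal/mol for the reaction energy in electronic energy between the separate, relaxed molecules of the two sides at ωB97M-V/def2-TZVP//B3LYP-D3(BJ)/def2-SVP in the gas phase proved 13.2 kcal/mol too high.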